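Start with the groups on and next to the reacting atoms in this step: `CO[c:8]1o[cH:1][cH:5][cH:3]1.C=CC(=O)[CH:2]=[CH2:4]>>C=CC(=O)[C@H:2]1[C@@:8]2(OC)O[C@H:1]([CH:5]=[CH:3]2)[CH2:4]1`. As drawn, from left to right, this step is a Diels-Alder reaction. What do you have on the left? One partner is a furan, a five-membered ring of C8, C3, C5, C1 and one oxygen. C8 carries a methoxy group, C1 carries a hydrogen, and the ring oxygen stands next to both. The other partner is divinyl ketone, a carbonyl group flanked by two vinyl groups. Watch the vinyl group made of C2 and C4: C2 is joined to the carbonyl carbon, and C4 is the methylene end. And on the right? You have one bicyclic molecule. Which bonds are new? C8-C2 and C1-C4 form. What becomes of the double bonds? C8-C3, C5-C1 and C2-C4 each drop to a single bond, and C3-C5 rises to a double bond. A ring of six carbons now holds C8, C2, C4, C1, C5 and C3, and the oxygen bridges C8 and C1. What sits at the reacting atoms? C8 bears the methoxy group, the bridging oxygen, C3 and C2. C2 bears the carbonyl group, with a vinyl group on its far side. C4 is a ring methylene group. The comparison is of electronic energies in the gas phase; one set of geometries, optimised at B3LYP-D3(BJ)/def2-SVP, serves both levels; by reaction energy is meant the difference between the separate, relaxed molecules of the two sides. At M06-2X/def2-TZVP this step's reaction energy is -13.8 kcal/mol; at ωB97M-V/def2-TZVP it is -17.8 kcal/mol; the shift is -4.0 kcal/mol. Within the class, over 4,069 counted steps, the shift has a median of -2.7 kcal/mol, eight of ten from -4.1 kcal/mol to -1.8 kcal/mol; this step, one of those counted, lies inside that span. With a further step of this class in hand, the estimate of the reaction energy at ωB97M-V/def2-TZVP is the value at M06-2X/def2-TZVP less 2.7 kcal/mol, allowing 1.4 kcal/mol, that span's farthest reach from its median; such a margin covers the move from one level to the other and says nothing of the error left at the second. This step by the rule: -13.8 kcal/mol less 2.7 kcal/mol comes to -16.5 kcal/mol; the value computed at ωB97M-V/def2-TZVP is -17.8 kcal/mol, 1.3 kcal/mol away, inside the margin.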